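`CC(=O)[N-:5]/[N+:9](C)=[N:3]/C.FC[C:6]#[CH:8]`

One group changes and nothing else: the substituent on N5 is acetyl in one member and ethyl in the other. The acetyl member is drawn as `CC(=O)[N-:5]/[N+:9](C)=[N:3]/C.FC[C:6]#[CH:8]>>CC(=O)[N:5]1[N:9](C)[N:3](C)[C:6](CF)=[CH:8]1`, the ethyl member as `CC[N-:5]/[N+:9](C)=[N:3]/C.FC[C:6]#[CH:8]>>CC[N:5]1[N:9](C)[N:3](C)[C:6](CF)=[CH:8]1`. Read the drawings with care. The alkyne `[CH:8]#[C:6]CF` is the same partner in both, and its C6 and C8 are the atoms that the nitrogen chain N5, N9, N3 attaches to. N3-C6 forms, N5-C8 forms, and a ring of five atoms closes in the product. N3-N9 drops to a single bond, and C6-C8 drops from a triple to a double bond. The changed group sits directly on N5, an atom that gains a bond; N3, the other end of the chain, lies two bonds away from N5.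

A careful reader wants several things established before saying anything about that group. How high is the barrier in each member? How long is each new bond at the transition state? What charge sits on N5 and on N3 there? Where does each step end? Each of these has to be answered by a number, member by member.

Energies are given in electronic energy at ωB97M-V/def2-TZVP//B3LYP-D3(BJ)/def2-SVP in the gas phase, unless something else is named, and a barrier is counted from the separated molecules. For the height of the barrier, from the acetyl member to the ethyl member the barrier in electronic energy above the separated molecules at ωB97M-V/def2-TZVP//B3LYP-D3(BJ)/def2-SVP in the gas phase goes up by 5.6 kcal/mol, from 10.5 kcal/mol to 16.1 kcal/mol. A gap between two barriers names no place in a structure by itself, and the transition states have to be examined. By bond order is meant the Wiberg bond order in the IAO basis, by charge the IAO charge, at B3LYP-D3(BJ)/def2-SVP. On the position along the path, the transition state is early in both members.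

The bond to ask about next is the one at the changed atom, N5-C8. In the calculation, N5-C8 at the transition state of the ethyl member, 2.08 Å, is shorter than that bond at the transition state of the acetyl member, 2.12 Å. Within each member, how does that distance stand against N3-C6? N3-C6 at the transition state of the acetyl member, 2.21 Å, is longer than N5-C8, 2.12 Å, and N3-C6 at the transition state of the ethyl member, 2.21 Å, is longer than N5-C8, 2.08 Å. Some quantities need checking as well at the two transition states, and here the two members are about the same in the N3-C6 distance, the charge on C6 and the charge on C8, all at the transition state.

The other end of the path has to be checked too: where does each step end? The reaction energy in electronic energy between the separate, relaxed molecules of the two sides at ωB97M-V/def2-TZVP//B3LYP-D3(BJ)/def2-SVP in the gas phase for the acetyl member, -67.2 kcal/mol, is lower than that for the ethyl member, -56.4 kcal/mol.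

Back to the transition state, and to the two nitrogen ends of the chain. On N5, the atom carrying the changed group, the charge on N5 at the transition state of the acetyl member, -0.27 e, is more negative than that at the transition state of the ethyl member, -0.24 e. On N3, two bonds from that group, the charge on N3 at the transition state of the acetyl member, -0.19 e, is more positive than that at the transition state of the ethyl member, -0.26 e. Does the charge on N3 go along with the barrier here? In this pair the lower barrier in electronic energy above the separated molecules at ωB97M-V/def2-TZVP//B3LYP-D3(BJ)/def2-SVP in the gas phase goes with the less negative charge on N3 at the transition state.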